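`COc1cccc(-[n:1]2[n:5][c:6](C)[o:2][c:7]2=O)c1`

A meta-methoxyphenyl group sits on N1 and a methyl group on C6 in the step `COc1cccc(-[n:1]2[n:5][c:6](C)[o:2][c:7]2=O)c1>>COc1cccc([N-:1][N+:5]#[C:6]C)c1.O=[C:7]=[O:2]`. As drawn, from left to right, this step is a loss of carbon dioxide from a 1,3,4-oxadiazol-2(3H)-one to a nitrile imine. The reactant holds a five-membered ring of N1, N5, C6, O2 and C7, with no formal charge on any atom. C7 stands between N1 and O2 and carries an exocyclic carbonyl oxygen. C6 stands between O2 and N5 and is joined to N5 by a double bond as drawn. N1 has three neighbours: N5, C7 and a carbon of the benzene ring, and the methoxy group stands meta to that carbon. Two bonds break, C6-O2 and N1-C7, and these two bonds share no atom. No bond forms between atoms that were apart in the reactant. C7 and O2 stay bonded, and with the carbonyl oxygen they make up the carbon dioxide, in which C7-O2 rises to a double bond. The other product is an open chain of N1, N5 and C6. Its C6-N5 bond is drawn as a triple bond, and C6 has the methyl carbon as its one further neighbour. In this chain N5 bears a formal positive charge and N1 a formal negative charge, and N1 has two neighbours, N5 and the benzene ring carbon. Every barrier here is an electronic energy at B3LYP-D3(BJ)/def2-SVP; each barrier stands above the reactant at its lowest located minimum; every structure stays as optimised in the gas phase; a solvent model changes the energy alone. From the gas phase to a conductor-like polarizable continuum model of acetonitrile this step's barrier goes from 53.9 kcal/mol to 49.6 kcal/mol; the shift with the change of medium is -4.3 kcal/mol. Taking the 111 counted steps of the class together, the same change of medium shifts the barrier by -4.0 kcal/mol in the median, and by -5.4 kcal/mol to -2.7 kcal/mol in eight of ten; this step is one of the counted; it lies within that span. As for a further step of this class, the barrier in the gas phase less 4.0 kcal/mol serves as the estimate of the one in the conductor-like model of acetonitrile, the margin being 1.4 kcal/mol (so far does the span reach from its median); the margin is on the shift alone, not on how true the continuum model is. With this step's own numbers the rule reads 53.9 kcal/mol less 4.0 kcal/mol, or 49.9 kcal/mol; the calculation in the conductor-like model of acetonitrile gives 49.6 kcal/mol, so that 0.3 kcal/mol lies between the two, inside the margin; the barrier in the gas phase, left as it is, lies 4.3 kcal/mol from the value computed in the conductor-like model of acetonitrile.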